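`[Pd+:5](<-[P:1](C1CCCCC1)(C1CCCCC1)C1CCCCC1)([c:4]1c2sc(N3CCCC3)nc2nnn1)<-[OH:6][B-:3]1(OCCO1)[c:2]1ccc(F)cc1`

Start with what stays the same on both sides of this step. Pd5 holds on to C4 of the fused ring system, a ring of three neighbouring nitrogens joined to a ring of sulfur and nitrogen, with a pyrrolidine ring attached through its nitrogen. The ethylene glycol ring stays on B3, the fluorine stays on its benzene ring, across from C2, and the hydroxyl oxygen O6 stays attached to both boron and palladium. Now look at the whole step.

`[Pd+:5](<-[P:1](C1CCCCC1)(C1CCCCC1)C1CCCCC1)([c:4]1c2sc(N3CCCC3)nc2nnn1)<-[OH:6][B-:3]1(OCCO1)[c:2]1ccc(F)cc1>>[Pd:5](<-[P:1](C1CCCCC1)(C1CCCCC1)C1CCCCC1)([c:4]1c2sc(N3CCCC3)nc2nnn1)([c:2]1ccc(F)cc1)<-[OH:6][B:3]1OCCO1`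

Pd5 carries tricyclohexylphosphine through P1. The arrow from P1 and the arrow from O6 appear on both sides, and each says that the atom behind it gives both electrons to the metal.

What moves? The fluorophenyl group does: C2 leaves B3 for Pd5. The step is an aryl transfer from boron to palladium (a transmetalation). Now read the charges. In the start B3 bears the negative charge and Pd5 the positive one, and in the end both atoms are neutral. Geometries and energies come from OrbMol v2, a neural network potential. The drawing still leaves open where the moving group sits before the step, how the atoms shift on the way, and what the passage costs.

Where does C2 sit at the start? C2 already touches Pd5 at the start, though the drawing shows no bond between the two. Only this step of the coupling was computed, starting from the bound boronate. How does the ring cross from boron to the metal? Pd5-C2 moves from 2.36 Å through 2.14 Å at the transition state to 2.03 Å. C2-B3 is 1.64 Å in the form it leaves and 2.02 Å at the transition state.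

What happens to boron as the ring departs? B3-O6 moves from 1.56 Å through 1.46 Å at the transition state to 1.39 Å. In the form it leaves the total of the angles between the oxygens at B3 is 324°, at the transition state 342°, in the form it reaches 360°. Does the other carbon on the metal take part? In the form it leaves Pd5-C4 is 1.97 Å, at the transition state 1.96 Å, in the form it reaches 1.96 Å. How do the two carbons on palladium sit relative to each other? The angle C4-Pd5-C2 moves from 105° through 89° at the transition state to 82°. And how are the groups arranged around the metal at the top of the climb? At the transition state C2 stands opposite P1, and O6 opposite C4.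

What does the passage cost you? The scale is gas-phase electronic energy, and a barrier counts from the starting minimum, unless said otherwise. The path runs through a saddle point 12.4 kcal/mol above the start in electronic energy, and the step has a free energy barrier of 11.3 kcal/mol at 298 K (low modes after Grimme). Only one starting conformer was followed. Where does the path finish? End minus start is -0.2 kcal/mol in electronic energy, too little to call one the lower. In free energy at 298 K the end lies at -1.5 kcal/mol against the start. The potential was trained to reproduce ωB97M-V/def2-TZVPD.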